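Start with what sits around the reacting atoms in `[N-:6]=[N+:1]=[N:7][c:4]1cccc(C2CCC2)[n:2]1`. C4 is a carbon of the pyridine ring and carries the azide group through N7; the chain runs from N7 to the central N1 and ends at the terminal N6. N2 is the ring nitrogen, bonded directly to C4. On the other side of N2 is a ring carbon bearing a cyclobutyl group, attached through one carbon of the cyclobutane. The remaining three ring carbons each carry a hydrogen. So the molecule has two substituents, one on each side of N2. Formal charges as drawn: plus on N1, minus on N6, neutral overall.

With labels, for bookkeeping, the azide is `c1cc(C2CCC2)[n:2][c:4]([N:7]=[N+:1]=[N-:6])c1`, and the whole step is `c1cc(C2CCC2)[n:2][c:4]([N:7]=[N+:1]=[N-:6])c1>>c1cc(C2CCC2)[n:2]2[n:6][n:1][n:7][c:4]2c1`. Both sides hold the same atoms, so this is an isomerisation.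

Now the change itself. The terminal nitrogen of the azide bonds to the ring nitrogen: N2-N6 forms, and that is the one new bond in the drawing. Nothing breaks. C4-N7 gains double-bond character. N1-N6, a double bond in the azide, ends up as a bond of the new ring.

The product is `c1cc(C2CCC2)n2nnnc2c1`, labelled `c1cc(C2CCC2)[n:2]2[n:6][n:1][n:7][c:4]2c1`. It has a five-membered ring fused to a six-membered ring, and the two rings share one bond. The five-membered ring is a tetrazole: four nitrogens and one carbon. Going round it, the atoms are N2, N6, N1, N7 and C4, and the shared bond joins N2 and C4. N2 is now a bridgehead, bonded to two ring carbons and to N6. The former azide chain is entirely part of the ring. The cyclobutyl group stays on its carbon, which is bonded to the bridgehead N2, and the product carries no formal charges.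

For this reaction's class there is a card, counted over 40 reactions that we computed ourselves; as drawn, each is an azide-tetrazole ring closure, and each has a path that joins its two ends; all of them start from a 2-azidopyridine with a group at position 6. At ωB97M-V/def2-TZVP//B3LYP-D3(BJ)/def2-SVP in the gas phase, all energies are electronic; a barrier counts from the minimum at the reactant end of the path. The card's barriers have a median of 20.2 kcal/mol; eight of ten lie between 19.6 kcal/mol and 22.3 kcal/mol. As an estimate for a member left out, the median of the others has a mean absolute error of 0.9 kcal/mol; for 88% of the members it lies within two kcal/mol. The card's estimate for this reaction, made without it, comes to 20.2 kcal/mol. Computed for this reaction itself, the barrier is 19.3 kcal/mol. Among the card's barriers this one lies under the lower end of the span that holds eight of ten. The estimate came out 0.9 kcal/mol too high, a miss about as large as the card's mean error of 0.9 kcal/mol. At the saddle point, N2-N6: between 1.89 Å and 1.98 Å in eight of ten of the card's reactions, 1.96 Å by the card's estimate, 2.00 Å in the calculation. As judged by how far its bonds have changed, the saddle point is early.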